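Start with the alkene as drawn: `C/[CH:5]=[CH:3]\CC#N`. Each carbon of the double bond carries one hydrogen and one substituent, and the two substituents stand cis. C5 bears a methyl group. C3 bears a cyanomethyl group, a methylene with the cyano group on its far end, so the nitrile sits one carbon away from the reacting atom. No heteroatom sits directly on either alkene carbon.

The other molecule is `[N-:1]=[N+:9]=[O:8]`, a chain of three atoms. N1 stands at one end with the formal negative charge, N9 stands in the middle with the formal positive charge, and O8 stands at the other end. The two ends of that chain can add across the double bond, and there are two ways to line them up. Both have to be drawn.

Path 1 is `[N-:1]=[N+:9]=[O:8].C/[CH:5]=[CH:3]\CC#N>>C[C@H:5]1[O:8][N:9]=[N:1][C@H:3]1CC#N`. Here O8-C5 forms and N1-C3 forms, and the product is `C[C@H]1ON=N[C@H]1CC#N`, with oxygen on the carbon that bears the methyl group and nitrogen on the carbon that bears the cyanomethyl group. Path 2 is `[N-:1]=[N+:9]=[O:8].C/[CH:5]=[CH:3]\CC#N>>C[C@@H:5]1[N:1]=[N:9][O:8][C@@H:3]1CC#N`. Here the ends are swapped: O8-C3 forms and N1-C5 forms, and the product is `C[C@@H:5]1[N:1]=[N:9][O:8][C@@H:3]1CC#N`. Each path makes two new bonds and closes a ring of five atoms: two carbons, two nitrogens and one oxygen. The ring atoms are the same on both paths, and their order around the ring differs. On either path the carbon-carbon double bond drops to a single bond, and O8-N9 drops to a single bond.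

Which way round should the chain add? The forecaster reasoned that the terminal nitrogen would act as the nucleophilic end and that the oxygen would act as the electron-poor end, a premise that is probably mistaken, as in nitrous oxide the terminal nitrogen is usually the electrophilic end and the oxygen the nucleophilic one. From that premise it reasoned that the nitrogen should go to the alkene carbon poorer in electrons and that the oxygen should go to the richer one. The forecaster judged that the methyl group would donate electron density to C5 and that the remote cyano group would pull density from C3, but taking C5 as the richer carbon is probably a mistake too, as both groups tend to shift the π electrons toward C3. On its own premises, the forecaster reasoned that both effects would send the nitrogen to C3 and the oxygen to C5. The forecaster expected that path 1 would have the lower barrier.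

What follows is electronic energy at ωB97M-V/def2-TZVP on geometries from B3LYP-D3(BJ)/def2-SVP in the gas phase, with each barrier counted from the separated molecules, wherever nothing else is named. The blind forecast that path 1 would have the lower barrier does not hold: the barrier in electronic energy above the separated molecules at ωB97M-V/def2-TZVP//B3LYP-D3(BJ)/def2-SVP in the gas phase on path 1, 27.7 kcal/mol, and that on path 2, 28.6 kcal/mol, are about the same.

Now to the transition states themselves. On each path the reacting atoms form a ring of five atoms there. By bond order is meant the Wiberg bond order in the IAO basis, by charge the IAO charge, at B3LYP-D3(BJ)/def2-SVP. Setting the two saddle points side by side, the two paths are about the same in the mean share of their change in bond order that the two forming bonds have made, the charge on O8, the charge on N1 and the synchronicity, all at the transition state.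

The place to look next is the pair of carbons from the old double bond. Take the carbon that meets oxygen on the first route: the calculation finds a charge of -0.05 e on C5 at the transition state of path 1. The carbon that meets nitrogen there carries a charge of -0.12 e on C3. The same two roles on the other route show a charge of -0.06 e on C3 at the transition state of path 2 and a charge of -0.10 e on C5.

Back to the energies. As for the gap, the barrier in electronic energy above the separated molecules at ωB97M-V/def2-TZVP//B3LYP-D3(BJ)/def2-SVP in the gas phase of path 2 and that of path 1 lie 0.9 kcal/mol apart, which counts as about the same. Path 1 and path 2 lie too close to name a winner. In a second look at the barriers, the barrier in electronic energy above the separated molecules at B3LYP-D3(BJ)/def2-SVP in the gas phase on path 1, 22.3 kcal/mol, and that on path 2, 23.3 kcal/mol, are about the same. Once the rings are closed, the reaction energy in electronic energy between the separate, relaxed molecules of the two sides at ωB97M-V/def2-TZVP//B3LYP-D3(BJ)/def2-SVP in the gas phase on path 1, -13.3 kcal/mol, and that on path 2, -13.6 kcal/mol, are about the same.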